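Before any energy, what do the drawn structures say? In `C[C:6](C)=[C:4](N)/[N:9]=[CH:1]\C` the chain runs C6, C4, N9, C1. C6 carries two methyl groups and is doubly bonded to C4. C4 bears an amino group and is singly bonded to N9. N9 is doubly bonded to C1, which holds one methyl group and one hydrogen. In `C[C:6]1(C)[C:4](N)=[N:9][CH:1]1C` the two ends of that chain are joined, so a ring of four atoms is drawn.

Which bonds have to change for that? C6-C1 forms, the one new bond of the step. C4-C6 drops to a single bond. C4-N9 rises to a double bond. C1-N9 drops to a single bond. The amino group on C4 and all three methyl groups stay where they were. At the saddle point the reacting atoms form a ring of four atoms.

The structures tell which bonds change and leave the cost open. How high is the climb to this saddle point, and what is left of it on the product side? A number means nothing until its conventions are fixed, and here the level is B3LYP-D3(BJ)/def2-SVP in the gas phase and the energies are given in electronic energy, unless something else is named; a barrier is counted from the minimum at the reactant end of the path. The saddle point and the minima on both sides were optimised at that level, and each further level is a single point on those geometries.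

With the geometries' own level the closure of the ring has a barrier in electronic energy above the minimum at the reactant end of the path at B3LYP-D3(BJ)/def2-SVP in the gas phase that comes to 36.9 kcal/mol. Across the whole step the same level yields a -2.3 kcal/mol reaction energy in electronic energy between the minima at the two ends of the path at B3LYP-D3(BJ)/def2-SVP in the gas phase.

How much of this belongs to the level chosen? Take another level with its own basis set. The computed result is a barrier in electronic energy above the minimum at the reactant end of the path at M06-2X/def2-TZVP//B3LYP-D3(BJ)/def2-SVP in the gas phase that comes to 40.2 kcal/mol. As for the shift, going from B3LYP-D3(BJ)/def2-SVP to M06-2X/def2-TZVP//B3LYP-D3(BJ)/def2-SVP, in electronic energy in the gas phase, raises the barrier, counted from the minimum at the reactant end of the path, by 3.4 kcal/mol. Between the two minima this level has a -3.7 kcal/mol reaction energy in electronic energy between the minima at the two ends of the path at M06-2X/def2-TZVP//B3LYP-D3(BJ)/def2-SVP in the gas phase.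

What does the third level say of the same saddle point? It returns a barrier in electronic energy above the minimum at the reactant end of the path at ωB97M-V/def2-TZVP//B3LYP-D3(BJ)/def2-SVP in the gas phase that comes to 38.1 kcal/mol. Against the starting level, going from B3LYP-D3(BJ)/def2-SVP to ωB97M-V/def2-TZVP//B3LYP-D3(BJ)/def2-SVP, in electronic energy in the gas phase, raises the barrier, counted from the minimum at the reactant end of the path, by 1.2 kcal/mol. For the step as a whole the calculation finds a -6.5 kcal/mol reaction energy in electronic energy between the minima at the two ends of the path at ωB97M-V/def2-TZVP//B3LYP-D3(BJ)/def2-SVP in the gas phase.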